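Question: for the ring closure between `[CH:7]#[N+:5][CH2-:2]` and `CC[C:1]#[C:6]C(=O)OC`, how does the calculated barrier differ among the three levels of theory applied to it?

Answer. Two new bonds are needed: C7-C1 forms and C2-C6 forms. Nothing breaks. The labelled reaction is `[CH:7]#[N+:5][CH2-:2].CC[C:1]#[C:6]C(=O)OC>>CC[C:1]1=[C:6](C(=O)OC)[CH2:2][N:5]=[CH:7]1`. In `[CH:7]#[N+:5][CH2-:2]` the atoms C7 and C2 are the two ends of a chain of three atoms with N5 in the middle; C2 carries the formal negative charge and N5 the positive one. In `CC[C:1]#[C:6]C(=O)OC` the triple bond joins C1, which bears the ethyl group, to C6, which bears the ester group. C7 goes to C1 and C2 goes to C6, so a ring closes, and the product `CC[C:1]1=[C:6](C(=O)OC)[CH2:2][N:5]=[CH:7]1` is a ring of five atoms. In that product C1-C6 and N5-C7 each drop to a double bond, and the formal charges are gone.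

The structures leave two things open. How high is the saddle point above the two separate molecules? And how does that height depend on the level chosen for the energy? The saddle point and the minima on both sides of it were optimised at B3LYP-D3(BJ)/def2-SVP; each of the two further levels is a single point on those structures.

For the energies, the level is B3LYP-D3(BJ)/def2-SVP in the gas phase and the energies are given in electronic energy, unless something else is named; a barrier is counted from the separated molecules.

The shifts come ahead of the barriers themselves. For the level that keeps the name of the same functional, going from B3LYP-D3(BJ)/def2-SVP to B3LYP/6-31G(d)//B3LYP-D3(BJ)/def2-SVP, in electronic energy in the gas phase, raises the barrier, counted from the separated molecules, by 4.9 kcal/mol (this shift includes the effect of dropping the dispersion correction). For the remaining level, going from B3LYP-D3(BJ)/def2-SVP to M06-2X/def2-TZVP//B3LYP-D3(BJ)/def2-SVP, in electronic energy in the gas phase, raises the barrier, counted from the separated molecules, by 2.8 kcal/mol.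

Now the barriers, the geometry's own level at the head of the list: the barrier in electronic energy above the separated molecules in the gas phase, always with the saddle point and the minima on both sides as optimised at B3LYP-D3(BJ)/def2-SVP, comes to 2.2 kcal/mol at B3LYP-D3(BJ)/def2-SVP, 7.2 kcal/mol at B3LYP/6-31G(d) and 5.0 kcal/mol at M06-2X/def2-TZVP.

The energy of the whole ring closure is treated the same way. The geometry's own level yields a -97.2 kcal/mol reaction energy in electronic energy between the separate, relaxed molecules of the two sides at B3LYP-D3(BJ)/def2-SVP in the gas phase. The single points then give a -93.0 kcal/mol reaction energy in electronic energy between the separate, relaxed molecules of the two sides at B3LYP/6-31G(d)//B3LYP-D3(BJ)/def2-SVP in the gas phase, and finally a -95.0 kcal/mol reaction energy in electronic energy between the separate, relaxed molecules of the two sides at M06-2X/def2-TZVP//B3LYP-D3(BJ)/def2-SVP in the gas phase.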